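Trust the drawing and nothing else, to begin with. The step as drawn is `C[C:1](N[CH:3]=[O:6])=[CH2:5]>>C[C@:1]12N[C@H:3]1[O:6][CH2:5]2`. On the left, C1 carries a methyl group, a nitrogen and a double bond to the methylene end, C5. That nitrogen has one hydrogen and is bonded to C3, the carbon of a formyl group, and C3 carries one hydrogen and a double bond to O6. The chain runs from C5 through C1 and the nitrogen to C3 and on to O6, with a double bond at each end. On the right, C1 and C3 are bonded directly, and with the nitrogen between them they make a three-membered ring. C5 is now bonded to O6, and a four-membered ring runs through C1, C3, O6 and C5, sharing the C1-C3 bond with the three-membered ring. The methyl group stays on C1, and the nitrogen keeps its hydrogen and both of its carbon neighbours.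

Two bonds form, C1-C3 and C5-O6. C1-C5 drops to a single bond, and C3-O6 drops to a single bond. The drawing ends there: it holds no energy and no path.

Any number needs its terms. Here, energies are given in electronic energy at B3LYP-D3(BJ)/def2-SVP in the gas phase, unless something else is named, and a barrier is counted from the minimum at the reactant end of the path, and the bond orders are of Wiberg's kind, in the IAO basis.

Now the doubts. How high does this path go, do the two new bonds keep pace, and where on the path does the transition state lie? The transition state comes at 47% of the stretch of the path in which the bonds change, and judged by how far the bond changes have come, the transition state is central. At that spot, how far apart are C1 and C3, and C5 and O6? At 47% of the stretch of the path in which the bonds change the electronic energy at B3LYP-D3(BJ)/def2-SVP in the gas phase is 99.8 kcal/mol above the minimum at the reactant end of the path, with C1-C3 at 1.73 Å (bond order 0.54), C5-O6 at 1.97 Å (0.46). And how high is the summit when the energy is taken at a second level? The calculation gives a 99.8 kcal/mol barrier in electronic energy above the minimum at the reactant end of the path at B3LYP-D3(BJ)/def2-SVP in the gas phase. Beside it stands a 95.8 kcal/mol barrier in electronic energy above the minimum at the reactant end of the path at ωB97M-V/def2-TZVP//B3LYP-D3(BJ)/def2-SVP in the gas phase.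

Do C1-C3 and C5-O6 change together, or one after the other? C1-C3 reaches half of its change at 44% of the stretch of the path in which the bonds change, and C5-O6 reaches half of its change at 49% of that stretch. Is there a resting place between the reactant end and the product end? The path runs in one stage.

Past the summit, how close are C1 and C3 now, and C5 and O6? At 92% of the stretch of the path in which the bonds change the electronic energy at B3LYP-D3(BJ)/def2-SVP in the gas phase is 75.7 kcal/mol above the minimum at the reactant end of the path, with C1-C3 at 1.53 Å (bond order 0.91), C5-O6 at 1.73 Å (0.85). At 92% of that stretch the path is not yet at its end: the energy there lies 17.0 kcal/mol above the minimum at the product end of the path. In the calculation the step has a reaction energy of 58.7 kcal/mol in electronic energy between the minima at the two ends of the path at B3LYP-D3(BJ)/def2-SVP in the gas phase. B3LYP-D3(BJ)/def2-SVP puts this step's reaction energy too high: on the same geometries ωB97M-V/def2-TZVP gives +50.7 kcal/mol.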